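On seeing `N[C:2](=O)[CH:1](O)[CH:3]=[O:6]` beside `N[C:2](=O)[O:6]/[CH:3]=[CH:1]/O`, the forecaster thought of an acyl migration within one molecule. The drawn structures show what has to happen. The carbamoyl carbon C2 is bonded to C1, the carbon that bears the hydroxyl group, and C1 in turn carries the formyl group made of C3 and O6. In the product C2 is attached to O6. C2-C1 breaks and C2-O6 forms. C3-O6 drops to a single bond, and C3-C1 rises to a double bond. The reacting atoms C2, C1, C3 and O6 close a ring of four atoms at the transition state.

The forecaster reasoned that a four-centre shift of this kind would be costly. It reasoned that the migrating carbon could ease the passage by offering its empty pi-type orbital to both partners at once. The hydroxyl group on C1 was expected to help by feeding electron density into the developing double bond, and the aldehyde oxygen was expected to act as a good nucleophile toward the acyl carbon. The amide nitrogen, in the forecaster's view, would make C2 a poorer electrophile and add something to the cost. The forecaster judged the product to be about level with the reactant in energy and the two changing bonds to be matched in type. The saddle point should then lie midway along the path. Both partial bonds were expected to be stretched, and the carbon-carbon contact should be the longer of the two by a small margin.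

The geometry comes before the energy. In the reactant minimum the optimised structure has C2-C1 measuring 1.55 Å at the reactant end of the path. The same contact appears at the saddle point as C2-C1 measuring 2.46 Å at the transition state. For this separation, the forecast of 2.05 Å for C2-C1 is 0.41 Å shorter than the calculated value. The new contact to oxygen is found as C2-O6 measuring 1.94 Å, on its way to C2-O6 measuring 1.37 Å at the product end of the path. The blind forecast of 1.95 Å for C2-O6 at the transition state is 0.01 Å longer than the calculated value and counts as a hit.

How far has each bond come at that geometry? A convention is needed here: by bond order is meant the Wiberg bond order in the IAO basis, by charge the IAO charge, at B3LYP-D3(BJ)/def2-SVP. At the saddle point C2-C1 has covered 90% of the way to its product bond order at the transition state, whereas C2-O6 has covered 24% of the way to its product bond order. The two flanking bonds of the ring appear as C3-C1 with a bond order of 1.29 and C3-O6 with a bond order of 1.10. The migrating carbon carries a charge of 0.42 e on C2 at the reactant end of the path and a charge of 0.53 e on C2 at the transition state. The receiving oxygen has a charge of -0.38 e on O6 at the reactant end of the path and a charge of -0.57 e on O6 at the transition state. The calculation assigns a synchronicity of 0.42 at the transition state, and the path runs in one stage. On average the two forming and breaking bonds stand at 57% of their change in bond order at the transition state. On the position of the saddle point along the path, the blind forecast that the transition state would be central holds: the transition state is central.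

What remains is the energy, and its convention is stated once: what follows is electronic energy at ωB97M-V/def2-TZVP on geometries from B3LYP-D3(BJ)/def2-SVP in the gas phase wherever nothing else is named, with each barrier counted from the minimum at the reactant end of the path. Between the end points the calculation finds an 8.7 kcal/mol reaction energy in electronic energy between the minima at the two ends of the path at ωB97M-V/def2-TZVP//B3LYP-D3(BJ)/def2-SVP in the gas phase. At this level of theory the product lies higher than in the forecast, which put it about level with the reactant. The passage through the four-atom ring costs a 77.5 kcal/mol barrier in electronic energy above the minimum at the reactant end of the path at ωB97M-V/def2-TZVP//B3LYP-D3(BJ)/def2-SVP in the gas phase. Regarding this height, the blind forecast of 42.0 kcal/mol for the barrier in electronic energy above the minimum at the reactant end of the path at ωB97M-V/def2-TZVP//B3LYP-D3(BJ)/def2-SVP in the gas phase lies 35.5 kcal/mol under the calculated value.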